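What does the step `COC(=O)[C:5]#[N+:2][N-:1]C.COC(=O)[C:8]#[N:9]>>COC(=O)[c:5]1[n:2][n:1](C)[c:8](C(=O)OC)[n:9]1` do to its labelled atoms, and how high is its barrier?

A methyl ester group sits on C5, a second one sits on C8, and a methyl group sits on N1. The step drawn here, read from left to right, is a 1,3-dipolar cycloaddition of a nitrile imine to a nitrile.

The nitrile imine, `C[N-:1][N+:2]#[C:5]C(=O)OC`, is built on the chain C5, N2, N1: C5 is triple-bonded to N2, N2 bears a formal positive charge, and N1, joined to N2 by a single bond, bears a formal negative charge. The nitrile, `COC(=O)[C:8]#[N:9]`, is methyl cyanoformate, with C8 triple-bonded to N9. Two bonds form: C5-N9 joins the carbon end of the nitrile imine to the nitrile nitrogen, and N1-C8 joins its nitrogen end to the nitrile carbon. C5-N2 and N9-C8 are triple bonds in the reactants and double bonds in the product as drawn. The product, `COC(=O)[c:5]1[n:9][c:8](C(=O)OC)[n:1](C)[n:2]1`, has a new five-membered ring of three nitrogens and two carbons, in which C5 and C8 each stand between two ring nitrogens, and it carries no formal charge.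

B3LYP-D3(BJ)/def2-SVP, gas phase, for energies, geometries and harmonic frequencies alike; in this class two molecules meet at the saddle point, and both barriers count from the separated molecules. No vibration is ever at rest; what all of them keep at absolute zero is the zero-point energy, and its change enters the barrier. With zero-point energy the barrier of this step reads 2.5 kcal/mol, in electronic energy 2.0 kcal/mol: they differ by the correction, +0.5 kcal/mol. In the 39 steps counted for this class the median correction is +0.8 kcal/mol, four in five from +0.5 kcal/mol to +1.3 kcal/mol; this step's correction lies at the lower end of that range. A margin of 0.5 kcal/mol around the electronic barrier plus 0.8 kcal/mol took in at least four in five of these steps: keep it for a further step. Checked on this step itself: 2.8 kcal/mol from the rule, 2.5 kcal/mol from the calculation, a distance of 0.3 kcal/mol, inside the margin.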